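The hydrogen member: `C[C:8]1(C)[CH:9]=[CH:5][CH:1]=[CH:3][S:6]1>>C[C:8](C)=[CH:9]/[CH:5]=[CH:1]\[CH:3]=[S:6]`. The 2-fluorophenyl member: `C[C:8]1(C)[S:6][CH:3]=[CH:1][CH:5]=[C:9]1c1ccccc1F>>C[C:8](C)=[C:9](c1ccccc1F)/[CH:5]=[CH:1]\[CH:3]=[S:6]`.

Taken from left to right as drawn, the one reaction is a six-electron ring opening of a 2H-thiopyran, in which the bond from sulfur to the saturated ring carbon breaks, to an open-chain thiocarbonyl compound with a cis middle double bond and so is the other.

Same in both reactions: the six atoms S6, C3, C1, C5, C9 and C8, and every bond change among them, so I note those once for both members. On the left-hand side, each member has a six-membered ring made of one sulfur and five carbons. C8 is the saturated ring carbon and carries two methyl groups, and the ring's double bonds are C9-C5 and C1-C3. On the right-hand side, that ring is open: each member is a chain with the dimethyl-substituted C8 at one end and S6 at the other. The S6-C8 bond is gone, and it is the one bond that breaks as drawn. C9-C5 drops to a single bond, and so does C1-C3. S6-C3 rises to a double bond, as do C8-C9 and C5-C1.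

The one group that is changed sits on C9. In the hydrogen member, C9 carries a hydrogen on both sides of the reaction. In the 2-fluorophenyl member, C9 carries a 2-fluorophenyl group on both sides, with the fluorine on the phenyl carbon next to the one bonded to C9. So on each side the group stands on an atom whose bonds change, and that atom is bonded to C8, one end of the broken bond.

The structures of reactants and products were optimised once, in the gas phase, and both media use them; either member's reaction energy is a difference between the reactant and the product, each at its lowest located minimum: right-hand side less left-hand side; two reaction energies within 1.0 kcal/mol of each other are too close to call; otherwise the more negative one is named as the lower; the four reaction energies are electronic energies, computed at B3LYP-D3(BJ)/def2-SVP.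

In the gas phase, 10.9 kcal/mol is computed as the reaction energy of the hydrogen member, 16.2 kcal/mol as that of the 2-fluorophenyl member; the two differ by 5.3 kcal/mol, with the hydrogen member the lower.

For the reaction energy in a conductor-like polarizable continuum model of acetonitrile the calculation returns 8.2 kcal/mol for the hydrogen member and 14.6 kcal/mol for the 2-fluorophenyl member; the hydrogen member's reaction energy is the lower of the two, by 6.4 kcal/mol.

On paper, the 2-fluorophenyl member's reaction forwards and the hydrogen member's backwards add up to an exchange, whose energy is the 2-fluorophenyl member's reaction energy less the hydrogen member's.

The hydrogen member's reaction energy shifts by -2.7 kcal/mol between the gas phase and the conductor-like model of acetonitrile; the 2-fluorophenyl member's shifts by -1.6 kcal/mol; that takes the difference from +5.3 kcal/mol to +6.4 kcal/mol: a change of 1.1 kcal/mol.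

From 205 reactions of this class 222 pairs were formed and counted: by size, reaction energies shift by 1.5 kcal/mol in the median and differences change by 0.6 kcal/mol; eight in ten differences change by no more than 1.3 kcal/mol; a lower member can be named in the gas phase in 181 pairs: in the conductor-like model of acetonitrile the same member is lower in 173, the other in none, and the call is too close in 8; that count includes this pair.

For one more pair from the class, take the difference as it stands in the gas phase and use that value in the conductor-like model of acetonitrile: eight pairs out of ten stay within 1.3 kcal/mol; the lower member stays the lower in 173 of 181 pairs that can be ranked; one reaction energy alone shifts by 1.5 kcal/mol in the median, at least double the 0.6 kcal/mol of a difference; the counts compare one setting with the other and give no verdict on the continuum model.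

Carried over unchanged, this pair's difference would be off by 1.1 kcal/mol, within the 1.3 kcal/mol allowed; in the gas phase as in the conductor-like model of acetonitrile, the lower reaction energy belongs to the hydrogen member.

How often such an estimate holds was counted on some computed cases of the class; for further cases it may hold less often.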